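How high is the barrier of this step, when the same saddle point seems to come with several different numbers?

Let us begin with the groups in the drawing: `C[N:5](C)C.CC[C@H](C)[CH2:3][F:8]>>CC[C@H](C)[CH2:3][N+:5](C)(C)C.[F-:8]`. N5 carries three methyl groups. C3 is a methylene carbon that bears F8 and is joined to a stereocentre with a methyl and an ethyl group on it. In the same step N5-C3 forms and C3-F8 breaks. N5 ends up with four carbon groups and a formal positive charge, and F8 leaves as a fluoride anion. Two neutral molecules go in, and a cation and an anion come out. The stereocentre beside C3 keeps its four groups as drawn.

As drawn, from left to right, this step is a Menshutkin reaction (an amine with an alkyl halide).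

Your question now splits in two. Which kind of energy stands behind a quoted barrier? And from which starting point is it counted? We need a convention for both before any number means anything.

The level is ωB97M-V/def2-TZVP//B3LYP-D3(BJ)/ma-def2-SVP (with p functions on hydrogen) in a conductor-like polarizable continuum model of acetonitrile and the energies are given in electronic energy, unless something else is named; a barrier is counted from the separated molecules; the geometries were optimised in that medium too.

Our first number for the step is a barrier in electronic energy above the separated molecules at ωB97M-V/def2-TZVP//B3LYP-D3(BJ)/ma-def2-SVP (with p functions on hydrogen) in a conductor-like polarizable continuum model of acetonitrile that comes to 25.4 kcal/mol. Now walk along the kinds of energy, one at a time. Next in line comes a barrier in electronic energy with zero-point energy above the separated molecules at ωB97M-V/def2-TZVP//B3LYP-D3(BJ)/ma-def2-SVP (with p functions on hydrogen) in a conductor-like polarizable continuum model of acetonitrile that comes to 26.2 kcal/mol. The step after that brings us to a barrier in enthalpy above the separated molecules at ωB97M-V/def2-TZVP//B3LYP-D3(BJ)/ma-def2-SVP (with p functions on hydrogen) in a conductor-like polarizable continuum model of acetonitrile that comes to 26.2 kcal/mol. The saddle point then carries a barrier in free energy (harmonic, 1 atm) above the separated molecules at ωB97M-V/def2-TZVP//B3LYP-D3(BJ)/ma-def2-SVP (with p functions on hydrogen) in a conductor-like polarizable continuum model of acetonitrile that comes to 37.5 kcal/mol. With the low modes treated differently, the calculation has a barrier in free energy (low modes after Grimme, 1 atm) above the separated molecules at ωB97M-V/def2-TZVP//B3LYP-D3(BJ)/ma-def2-SVP (with p functions on hydrogen) in a conductor-like polarizable continuum model of acetonitrile that comes to 38.2 kcal/mol.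

One more choice remains. The standard state names the reference pressure or concentration of each dissolved species to which its free energy refers. On the second standard state, the harmonic treatment yields a barrier in free energy (harmonic, 1 M) above the separated molecules at ωB97M-V/def2-TZVP//B3LYP-D3(BJ)/ma-def2-SVP (with p functions on hydrogen) in a conductor-like polarizable continuum model of acetonitrile that comes to 35.6 kcal/mol. The treatment of the low modes then yields a barrier in free energy (low modes after Grimme, 1 M) above the separated molecules at ωB97M-V/def2-TZVP//B3LYP-D3(BJ)/ma-def2-SVP (with p functions on hydrogen) in a conductor-like polarizable continuum model of acetonitrile that comes to 36.3 kcal/mol.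

Now the second question: where does the count begin? Every number so far starts from two partners standing apart. The partners can also start out as a pair, and that gives a second zero. From there the step has a barrier in electronic energy above the complex of the two partners at ωB97M-V/def2-TZVP//B3LYP-D3(BJ)/ma-def2-SVP (with p functions on hydrogen) in a conductor-like polarizable continuum model of acetonitrile that comes to 28.1 kcal/mol. Beside it stands a barrier in free energy (low modes after Grimme, 1 M) above the complex of the two partners at ωB97M-V/def2-TZVP//B3LYP-D3(BJ)/ma-def2-SVP (with p functions on hydrogen) in a conductor-like polarizable continuum model of acetonitrile that comes to 30.1 kcal/mol. How far apart do the two zeros lie? Counted from the complex of the two partners the barrier in electronic energy at B3LYP-D3(BJ)/ma-def2-SVP (with p functions on hydrogen) in a conductor-like polarizable continuum model of acetonitrile is 2.9 kcal/mol higher than counted from the separated molecules. One caution: in a basis of this size each partner borrows the other's basis functions once the two are close, which lowers the complex and the transition state by a few kcal/mol against the separated molecules (basis-set superposition).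

Last, where does the step lead? The path shows a reaction energy in electronic energy between the minima at the two ends of the path at B3LYP-D3(BJ)/ma-def2-SVP (with p functions on hydrogen) in a conductor-like polarizable continuum model of acetonitrile that comes to -7.6 kcal/mol. The step has a reaction energy in electronic energy between the minima at the two ends of the path at ωB97M-V/def2-TZVP//B3LYP-D3(BJ)/ma-def2-SVP (with p functions on hydrogen) in a conductor-like polarizable continuum model of acetonitrile that comes to -2.1 kcal/mol.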